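What do the drawn structures alone tell us? In `CC(=O)O[C:6]([CH:8]=[CH2:3])=[CH2:2]` an acetoxy group sits on C6, an inner carbon of a four-carbon chain whose ends are the methylene carbons C2 and C3. In `O=C[C:7](Br)=[CH2:5]` the carbon C7 carries a bromine and an aldehyde group, and its neighbour C5 is a plain methylene end. Two bonds must form, C3-C5 and C2-C7. The product `CC(=O)O[C:6]1=[CH:8][CH2:3][CH2:5][C@:7](Br)(C=O)[CH2:2]1` is a six-membered ring, and C7 in it carries four non-hydrogen neighbours.

How high would one put the climb from this alone? The forecaster reasoned that the oxygen on C6 feeds electron density into the chain and that the aldehyde pulls density out of the other partner. It thought that this pairing of ends should ease the climb against an unsubstituted pair. The bromine on C7 was expected to push the climb back up somewhat. For the reaction energy, the forecaster argued that trading two pi bonds for two sigma bonds should release a good deal of energy.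

Before any number, what is being counted has to be fixed: unless something else is named, an energy here is an electronic energy at ωB97M-V/def2-TZVP on geometries from B3LYP-D3(BJ)/def2-SVP in the gas phase, and a barrier is counted from the separated molecules. For the climb to the saddle point, a ring of six reacting atoms, the calculation finds a barrier in electronic energy above the separated molecules at ωB97M-V/def2-TZVP//B3LYP-D3(BJ)/def2-SVP in the gas phase that comes to 14.3 kcal/mol. The blind forecast of 17.0 kcal/mol for the barrier in electronic energy above the separated molecules at ωB97M-V/def2-TZVP//B3LYP-D3(BJ)/def2-SVP in the gas phase was 2.7 kcal/mol too high. The product side comes with a -51.9 kcal/mol reaction energy in electronic energy between the separate, relaxed molecules of the two sides at ωB97M-V/def2-TZVP//B3LYP-D3(BJ)/def2-SVP in the gas phase. On that quantity, the blind forecast of -36.0 kcal/mol for the reaction energy in electronic energy between the separate, relaxed molecules of the two sides at ωB97M-V/def2-TZVP//B3LYP-D3(BJ)/def2-SVP in the gas phase was 15.9 kcal/mol too high.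

Is that one figure the barrier? Zero-point energy is the vibrational energy that a molecule keeps even in its lowest state. With it included, the same saddle point shows a barrier in electronic energy with zero-point energy above the separated molecules at ωB97M-V/def2-TZVP//B3LYP-D3(BJ)/def2-SVP in the gas phase that comes to 16.1 kcal/mol. The next kind is a barrier in enthalpy above the separated molecules at ωB97M-V/def2-TZVP//B3LYP-D3(BJ)/def2-SVP in the gas phase that comes to 15.4 kcal/mol. Then comes a barrier in free energy (harmonic, 1 atm) above the separated molecules at ωB97M-V/def2-TZVP//B3LYP-D3(BJ)/def2-SVP in the gas phase that comes to 30.4 kcal/mol. What does the treatment of the low modes do? It leaves a barrier in free energy (low modes after Grimme, 1 atm) above the separated molecules at ωB97M-V/def2-TZVP//B3LYP-D3(BJ)/def2-SVP in the gas phase that comes to 30.8 kcal/mol. And with the other standard state, one has a barrier in free energy (low modes after Grimme, 1 M) above the separated molecules at ωB97M-V/def2-TZVP//B3LYP-D3(BJ)/def2-SVP in the gas phase that comes to 28.9 kcal/mol.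

What does the choice of method do on fixed geometries? Here, keeping the structures of the saddle point and of the minima on both sides as B3LYP-D3(BJ)/def2-SVP gave them, the barrier in electronic energy above the separated molecules in the gas phase is 6.4 kcal/mol at B3LYP-D3(BJ)/def2-SVP, 17.1 kcal/mol at B3LYP/6-31G(d), 5.9 kcal/mol at B3LYP-D3(BJ)/6-31G(d), 15.1 kcal/mol at ωB97X-D/def2-TZVP and 14.3 kcal/mol at ωB97M-V/def2-TZVP. Against the geometry's own method, going from B3LYP-D3(BJ)/def2-SVP to B3LYP/6-31G(d)//B3LYP-D3(BJ)/def2-SVP, in electronic energy in the gas phase, raises the barrier, counted from the separated molecules, by 10.7 kcal/mol. Likewise, going from B3LYP-D3(BJ)/def2-SVP to ωB97X-D/def2-TZVP//B3LYP-D3(BJ)/def2-SVP, in electronic energy in the gas phase, raises the barrier, counted from the separated molecules, by 8.6 kcal/mol.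

Finally, what does a surrounding medium do? For toluene, going from the gas phase to the SMD (solvation model based on density) continuum model of toluene at B3LYP-D3(BJ)/def2-SVP, in electronic energy, moves the barrier, counted from the separated molecules, by 0.3 kcal/mol, which counts as about the same. For acetonitrile, going from the gas phase to a conductor-like polarizable continuum model of acetonitrile at B3LYP-D3(BJ)/def2-SVP, in electronic energy, raises the barrier, counted from the separated molecules, by 1.9 kcal/mol, while going from the gas phase to the SMD (solvation model based on density) continuum model of acetonitrile at B3LYP-D3(BJ)/def2-SVP, in electronic energy, moves the barrier, counted from the separated molecules, by 0.9 kcal/mol, which counts as about the same.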